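`O=C(C(F)(F)F)[C@H:1]1[CH:2]=[CH:9][CH2:4][CH:7]=[CH:3]1`

A trifluoroacetyl group stands on C1, a ring carbon that also bears H1, and the methylene carbon C4 lies three ring bonds from C1 in either direction within the six-membered ring: `O=C(C(F)(F)F)[C@H:1]1[CH:2]=[CH:9][CH2:4][CH:7]=[CH:3]1>>O=C(C(F)(F)F)[c:1]1[cH:2][cH:9][cH:4][cH:7][cH:3]1.[H][H]`. The step drawn here, read from left to right, is a loss of dihydrogen from a cyclohexa-1,4-diene to an arene. In the reactant, C1 carries four substituents: the carbonyl carbon of the trifluoroacetyl group, H1, and the ring atoms C2 and C3. That carbonyl carbon bears the oxygen and the trifluoromethyl group, and every bond of the trifluoroacetyl group stays as drawn through the step. C4 also carries four substituents: H4, a second hydrogen that remains in place, and the ring atoms C9 and C7. The ring holds two carbon-carbon double bonds, C2-C9 and C7-C3. Each of them links a neighbour of C1 to a neighbour of C4: C2 is bonded to C1 and C9 to C4, while C3 is bonded to C1 and C7 to C4. C1 and C4 are thus the two saturated ring atoms, and each stands between two alkene carbons. Two bonds break, H1-C1 and C4-H4, and one bond forms, H1-H4, which joins a hydrogen from each saturated carbon into dihydrogen. Within the ring, C1-C2, C1-C3, C9-C4 and C4-C7 gain double-bond character, while C2-C9 and C7-C3 give up their drawn double bonds and become ring bonds of the arene. The organic product, `O=C([c:1]1[cH:2][cH:9][cH:4][cH:7][cH:3]1)C(F)(F)F`, has a benzene ring in which C1 bears the trifluoroacetyl group alone and C4 bears one hydrogen. Counted from the reactant at its lowest located minimum: electronic energies, gas phase, geometries from B3LYP-D3(BJ)/def2-SVP throughout. The barrier of this step: 48.5 kcal/mol at M06-2X/def2-TZVP; 48.1 kcal/mol at ωB97M-V/def2-TZVP; the move, -0.4 kcal/mol. Eight of ten of the 73 steps of its class computed alike show a move between -0.9 kcal/mol and -0.4 kcal/mol, with a median of -0.7 kcal/mol: this step lies at the upper edge of that span. In eight of ten or more of these steps the class's median, added to the barrier at M06-2X/def2-TZVP, gave the barrier at ωB97M-V/def2-TZVP to within 0.3 kcal/mol: on a next step of the class computed alike allow for that much. On this step itself 48.5 kcal/mol with the median added gives 47.8 kcal/mol, 0.3 kcal/mol from the 48.1 kcal/mol at ωB97M-V/def2-TZVP: within that allowance; without the median added the miss is 0.4 kcal/mol; this step is one of the 73 steps counted.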